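`N[C:7](=O)[CH2:9][CH2:6]N`

Four atoms make up the ring in which the bonds change at the saddle point: C6, H6, C7 and C9. The reactant `N[C:7](=O)[CH2:9][CH2:6]N` carries them in a chain, the amide carbon C7 joined to the methylene carbon C9, and C9 joined to C6, which bears an amino group and H6.

What has to happen within that ring? C6-H6 breaks and C7-H6 forms, so the hydrogen passes from C6 to the amide carbon. C9-C7 breaks, which frees the amide carbon from the chain. C9-C6 rises to a double bond. The molecule comes apart into `C=CN` and `NC=O`.

Where do the geometries come from? The saddle point and the minima on both sides of it were optimised at B3LYP-D3(BJ)/def2-SVP in the gas phase. Every other level named below is a single point on those structures.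

How is an energy to be read in this text? The convention is this: what follows is electronic energy at B3LYP-D3(BJ)/def2-SVP in the gas phase wherever nothing else is named, with each barrier counted from the minimum at the reactant end of the path.

How high is the barrier at the geometry's own level? The climb out of the reactant comes out as a 77.0 kcal/mol barrier in electronic energy above the minimum at the reactant end of the path at B3LYP-D3(BJ)/def2-SVP in the gas phase.

What stands there once the dispersion term is left out? For the same step the answer is a 77.5 kcal/mol barrier in electronic energy above the minimum at the reactant end of the path at B3LYP/def2-SVP//B3LYP-D3(BJ)/def2-SVP in the gas phase. As for the term itself, at B3LYP-D3(BJ)/def2-SVP, in electronic energy, the D3(BJ) dispersion term moves the barrier, counted from the minimum at the reactant end of the path, by 0.5 kcal/mol, which counts as about the same.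

What do the two remaining levels give? The calculation finds an 81.4 kcal/mol barrier in electronic energy above the minimum at the reactant end of the path at M06-2X/def2-TZVP//B3LYP-D3(BJ)/def2-SVP in the gas phase. The second of them yields an 80.4 kcal/mol barrier in electronic energy above the minimum at the reactant end of the path at ωB97M-V/def2-TZVP//B3LYP-D3(BJ)/def2-SVP in the gas phase.

How does the reaction energy come out, level by level? At the geometry's own level the two ends of the path are separated by a 21.6 kcal/mol reaction energy in electronic energy between the minima at the two ends of the path at B3LYP-D3(BJ)/def2-SVP in the gas phase. With the dispersion term removed there is a 20.0 kcal/mol reaction energy in electronic energy between the minima at the two ends of the path at B3LYP/def2-SVP//B3LYP-D3(BJ)/def2-SVP in the gas phase. Next comes a 23.1 kcal/mol reaction energy in electronic energy between the minima at the two ends of the path at M06-2X/def2-TZVP//B3LYP-D3(BJ)/def2-SVP in the gas phase. The remaining level has a 23.2 kcal/mol reaction energy in electronic energy between the minima at the two ends of the path at ωB97M-V/def2-TZVP//B3LYP-D3(BJ)/def2-SVP in the gas phase.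

Which way, and by how much, does each of these two levels shift the barrier against the geometry's own level? In the same order, going from B3LYP-D3(BJ)/def2-SVP to M06-2X/def2-TZVP//B3LYP-D3(BJ)/def2-SVP, in electronic energy in the gas phase, raises the barrier, counted from the minimum at the reactant end of the path, by 4.4 kcal/mol. Likewise, going from B3LYP-D3(BJ)/def2-SVP to ωB97M-V/def2-TZVP//B3LYP-D3(BJ)/def2-SVP, in electronic energy in the gas phase, raises the barrier, counted from the minimum at the reactant end of the path, by 3.4 kcal/mol.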